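`C[C:9](C)=[O+:1][O-:4].CC(C)CC[NH2:7]`

What sits at the reacting atoms when this carbonyl oxide meets this amine, and which bonds are new on the product side?

Start at the reacting atoms: C9 carries two methyl groups, and N7 carries two hydrogens and a carbon chain, as the drawing has them: `C[C:9](C)=[O+:1][O-:4].CC(C)CC[NH2:7]>>CC(C)CC[NH:7][C:9](C)(C)[O:1][OH:4]`. The step drawn here, read from left to right, is an addition of an N-H bond across a carbonyl oxide.

Two molecules stand on the left. In the carbonyl oxide, C9 is doubly bonded to O1, O1 carries a positive formal charge, and the terminal O4 carries a negative one. The amine is neutral, and its chain runs from N7 through two methylene groups to a carbon bearing two methyl groups and one hydrogen. One neutral molecule stands on the right, with no formal charges. Two bonds are new there: C9-N7 joins the two partners, and O4-H7 gives the terminal oxygen a hydrogen. N7-H7 is gone, H7 having passed from N7 to O4. C9-O1 drops to a single bond. In the product, C9 bears N7 and O1 beside its methyl groups, O1 links C9 to O4, and the oxygen pair ends in a hydroperoxide group.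

One set of geometries, optimised at B3LYP-D3(BJ)/def2-SVP, serves both levels; each reaction energy is taken between the separate, relaxed molecules of the two sides; the comparison is of electronic energies in the gas phase. This step's reaction energy is -37.9 kcal/mol at B3LYP/def2-SVP and -44.8 kcal/mol at B3LYP-D3(BJ)/def2-SVP: a shift of -6.9 kcal/mol. Over 41 counted steps of this class, the median shift is -6.8 kcal/mol, with eight of ten between -8.6 kcal/mol and -5.0 kcal/mol; this step is among those counted and lies inside that span. On a further step of the class, the estimate of the reaction energy at B3LYP-D3(BJ)/def2-SVP is the value at B3LYP/def2-SVP less 6.8 kcal/mol, allowing 1.8 kcal/mol (how far that span reaches from its median); it is the shift's spread that the margin measures: how near either level comes to the true value is another matter. Worked on this step, -37.9 kcal/mol less 6.8 kcal/mol makes -44.7 kcal/mol, against -44.8 kcal/mol at B3LYP-D3(BJ)/def2-SVP; the difference, 0.1 kcal/mol, is inside the margin; without the median shift the two values lie 6.9 kcal/mol apart.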